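A: Start at the reactant end of the path, with one open chain, `CO/[C:7]([CH:2]=[CH2:6])=[CH:1]\COC/[CH:9]=[CH:4]/C(F)(F)F`. Four carbons in a row, C6, C2, C7 and C1, carry two double bonds, C6-C2 and C7-C1, joined by the single bond C2-C7. A methoxy group stands on C7.

B: And the other end of the chain?

A: From C1 the chain runs through a methylene group, an ether oxygen and a second methylene group to C9. C9 is double-bonded to C4, and C4 carries the trifluoromethyl group.

B: What is drawn as the outcome?

A: The drawn step runs `CO/[C:7]([CH:2]=[CH2:6])=[CH:1]\COC/[CH:9]=[CH:4]/C(F)(F)F>>CO[C:7]1=[CH:2][CH2:6][C@@H:4](C(F)(F)F)[C@@H:9]2COC[C@H:1]12`. As drawn, from left to right, this step is an intramolecular Diels-Alder reaction.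

B: Which bonds does that ask for?

A: Two bonds form, C6-C4 and C1-C9. C2-C7 rises to a double bond. C6-C2 drops to a single bond, C7-C1 drops to a single bond, and C4-C9 drops to a single bond.

B: What rings come out of it?

A: Two fused rings: a six-membered carbocycle, and a five-membered ring that holds the ether oxygen.

B: Where do the groups stand in the product?

A: The methoxy group stays on C7, now in the ring's double bond with C2. C6 has become a methylene group, and its neighbour C4 holds the trifluoromethyl group. C9 and C1 are the two ring-fusion carbons.

B: What footing do the energies stand on?

A: Unless something else is named, an energy here is an electronic energy at B3LYP-D3(BJ)/def2-SVP in the gas phase, and a barrier is counted from the minimum at the reactant end of the path. Bond orders are Wiberg bond orders in the IAO basis.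

B: Which atoms do we watch along the path?

A: C6 with C4, and C1 with C9, the pairs that end up bonded. 2% into the stretch of the path in which the bonds change, the electronic energy at B3LYP-D3(BJ)/def2-SVP in the gas phase stands at 11.4 kcal/mol above the minimum at the reactant end of the path; C6-C4 is 2.84 Å long (bond order 0.05), C1-C9 is 2.61 Å long (0.07).

B: Where does the transition state lie?

A: The transition state comes at 44% of the stretch of the path in which the bonds change. Judged by how far the bond changes have come at the transition state, 32% on average (under 40% early, over 60% late), the transition state is early; the per cent of the stretch says where it lies on the way, which is another measure.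

B: How high is that saddle point?

A: The calculation finds a barrier in electronic energy above the minimum at the reactant end of the path at B3LYP-D3(BJ)/def2-SVP in the gas phase that comes to 18.5 kcal/mol. Beside it stands a barrier in electronic energy above the minimum at the reactant end of the path at ωB97M-V/def2-TZVP//B3LYP-D3(BJ)/def2-SVP in the gas phase that comes to 22.8 kcal/mol. The path has a single stage.

B: And beyond the saddle point, at C6-C4 and C1-C9?

A: 75% into the stretch of the path in which the bonds change, the electronic energy at B3LYP-D3(BJ)/def2-SVP in the gas phase stands at 1.9 kcal/mol above the minimum at the reactant end of the path; C6-C4 is 2.01 Å long (bond order 0.75), C1-C9 is 1.86 Å long (0.78). The point at 75% of that stretch is not the path's end: its energy stands 45.3 kcal/mol above the minimum at the product end of the path. Across the whole path the calculation gives a reaction energy in electronic energy between the minima at the two ends of the path at B3LYP-D3(BJ)/def2-SVP in the gas phase that comes to -43.4 kcal/mol.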